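A forecaster in this case saw the drawn structures, the bonds that change, the level, the medium and the question asked. It saw no number of the calculation: no energy, no length, no bond order. The reaction as drawn is `N#Cc1ccc([C:3]2=[C:2](Cl)[C@H:4]3CC[C@@H:7]2[C:1]3=[O:9])cc1>>N#Cc1ccc([C:3]2=[CH:7]CC[CH:4]=[C:2]2Cl)cc1.[C-:1]#[O+:9]`.

Anyone can read the skeleton off that drawing. The ketone carbon C1 carries O9 as its carbonyl oxygen and forms a one-atom bridge between the bridgeheads C4 and C7. Another bridge is the alkene of C2 and C3, with chlorine on C2 and the cyanophenyl group on C3. The remaining bridge is a saturated two-carbon chain. On the right of the arrow, C4-C1 and C7-C1 break. C4-C2 rises to a double bond, C3-C7 rises to a double bond, and C2-C3 drops to a single bond. C1-O9 ends as the triple bond of `[C-]#[O+]`. What remains of the skeleton is `N#Cc1ccc(C2=CCCC=C2Cl)cc1`, a six-membered ring carrying two double bonds.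

The step drawn here, read from left to right, is a cheletropic loss of carbon monoxide from a cyclic ketone to a diene.

From these structures the forecaster reasoned toward a barrier. It argued that opening the cage, freeing a very stable small molecule and conjugating the new diene should drive the step forward. It also reasoned that the entropy gained on fragmentation should bring the free-energy barrier down from what the enthalpy alone would suggest. The forecaster then guessed a figure for that barrier.

The two breaking bonds were expected to differ. The forecaster reasoned that stretching C4-C1 would pass electron density through the alkene onto C3, whose cyanophenyl group should stabilise it. Stretching C7-C1 should instead push density toward C2, where chlorine would help less. The forecaster concluded that C4-C1 would be the longer of the two at the saddle point. It guessed a length for each bond from typical values for partly broken carbon-carbon bonds.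

At the saddle point both bridgehead bonds should be well stretched yet unbroken. The diene should be only partly formed, and the carbon-oxygen bond should be only partly shortened toward a triple bond. The forecaster concluded that the transition state would be central.

The computed geometry comes next, one bridgehead bond at a time. The path starts from C4-C1 at 1.55 Å at the reactant end of the path, and the saddle point stands at C4-C1 at 2.17 Å at the transition state. The forecast of 2.25 Å for C4-C1 came out 0.08 Å too long, which counts as a hit. The other bridgehead bond has C7-C1 at 1.54 Å at the reactant end of the path and C7-C1 at 2.04 Å at the transition state. The forecast of 2.05 Å for C7-C1 came out 0.01 Å too long, which counts as a hit.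

The electronic description of the same saddle point is the next matter. By bond order is meant the Wiberg bond order in the IAO basis, by charge the IAO charge, at B3LYP-D3(BJ)/def2-SVP. At the bridgehead bonds the saddle point carries C4-C1 with a bond order of 0.36 at the transition state and C7-C1 with a bond order of 0.43. Compared directly, the bond order of C4-C1 at the transition state, 0.36, is smaller than that of C7-C1, 0.43. Within the ring the calculation has C4-C2 with a bond order of 1.40 at the transition state, C3-C7 with a bond order of 1.32 and C2-C3 with a bond order of 1.32. The departing carbonyl unit shows C1-O9 with a bond order of 2.24.

The charges are best read in pairs, each atom beside itself at the reactant end. The carbonyl carbon has C1 with a charge of 0.40 e at the reactant end of the path and C1 with a charge of 0.19 e at the transition state. One bridgehead has C4 with a charge of -0.17 e at the reactant end of the path and C4 with a charge of -0.13 e at the transition state. The other has C7 with a charge of -0.15 e at the reactant end of the path and C7 with a charge of -0.10 e at the transition state.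

The course of the step can now be taken up. Along the path the bonds change in one stage. C4-C1 has made 61% of its change in bond order at the transition state, and C7-C1 has made 54% of its change in bond order. The two breaking bonds have made 57% of their change in bond order on average. On the look of the saddle point, the blind forecast that the transition state would be central holds: this is a central transition state.

The height of the climb is the remaining question. Unless something else is named, an energy here is a free energy (harmonic, 1 atm) at ωB97M-V/def2-TZVP on geometries from B3LYP-D3(BJ)/def2-SVP in the gas phase, and a barrier is counted from the reactant at its lowest located minimum. The medium enters as a shift of the climb in electronic energy, and two continuum models were applied for each of two solvents. Going from the gas phase to a conductor-like polarizable continuum model of toluene at B3LYP-D3(BJ)/def2-SVP, in electronic energy, moves the barrier, counted from the reactant at its lowest located minimum, by 0.7 kcal/mol, which counts as about the same, and going from the gas phase to the SMD (solvation model based on density) continuum model of toluene at B3LYP-D3(BJ)/def2-SVP, in electronic energy, raises the barrier, counted from the reactant at its lowest located minimum, by 1.9 kcal/mol. Going from the gas phase to a conductor-like polarizable continuum model of acetonitrile at B3LYP-D3(BJ)/def2-SVP, in electronic energy, raises the barrier, counted from the reactant at its lowest located minimum, by 1.3 kcal/mol, and going from the gas phase to the SMD (solvation model based on density) continuum model of acetonitrile at B3LYP-D3(BJ)/def2-SVP, in electronic energy, raises the barrier, counted from the reactant at its lowest located minimum, by 2.4 kcal/mol.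

The free-energy climb itself has been evaluated with several functionals and basis sets. Keeping the structures of the saddle point and of the minima on both sides as B3LYP-D3(BJ)/def2-SVP gave them, the barrier in free energy (harmonic, 1 atm) above the reactant at its lowest located minimum in the gas phase is 32.7 kcal/mol at B3LYP-D3(BJ)/def2-SVP, 31.0 kcal/mol at B3LYP-D3(BJ)/6-31G(d), 33.5 kcal/mol at M06-2X/6-31G(d), 37.1 kcal/mol at ωB97X-D/def2-TZVP and 34.8 kcal/mol at ωB97M-V/def2-TZVP. The blind forecast of 28.0 kcal/mol for the barrier in free energy (harmonic, 1 atm) above the reactant at its lowest located minimum at ωB97M-V/def2-TZVP//B3LYP-D3(BJ)/def2-SVP in the gas phase came out 6.8 kcal/mol too low.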